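`CCC[CH2:3][OH:7].Fc1cc(F)cc([N:8]=[CH2:4])c1`

What has to be known first is what the drawing itself settles, and nothing beyond it. On one side, C3 carries a propyl chain, the hydrogen H3 and the oxygen O7, and O7 carries the hydrogen H7. On the other side, the methylene end C4 is double-bonded to N8, and N8 sits on a benzene ring bearing two fluorine atoms. The step, with its reacting atoms labelled, is `CCC[CH2:3][OH:7].Fc1cc(F)cc([N:8]=[CH2:4])c1>>CCC[CH:3]=[O:7].Fc1cc(F)cc([NH:8][CH3:4])c1`. As drawn, from left to right, this step is an uncatalysed transfer of two hydrogens from an alcohol to an imine.

What must change can be counted from the two sides. Two bonds break, H3-C3 and O7-H7, and two bonds form, H3-C4 and H7-N8. C3-O7 rises to a double bond, and C4-N8 drops to a single bond. The drawing stops there: it carries no energy. How high is the saddle point of this step, and how much does that number depend on the level used? A sceptic asks next where the structures come from. The saddle point and the minima on both sides were optimised at B3LYP-D3(BJ)/def2-SVP, and every other level here is a single point on those geometries.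

Any energy needs its terms fixed before it is read: unless something else is named, barriers are counted from the separated molecules and given in electronic energy, in the gas phase, at B3LYP-D3(BJ)/def2-SVP.

What does a single point at PBE0-D3(BJ)/def2-SVP do to the barrier? Set against B3LYP-D3(BJ)/def2-SVP, PBE0-D3(BJ)/def2-SVP//B3LYP-D3(BJ)/def2-SVP lowers the barrier, counted from the separated molecules, by 2.0 kcal/mol; both barriers are in electronic energy in the gas phase. And what does a single point at ωB97X-D/def2-SVP do? Set against B3LYP-D3(BJ)/def2-SVP, ωB97X-D/def2-SVP//B3LYP-D3(BJ)/def2-SVP raises the barrier, counted from the separated molecules, by 3.9 kcal/mol; both barriers are in electronic energy in the gas phase.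

A shift alone names no height. Where, then, does the barrier stand at each level? With the saddle point and the minima on both sides kept as optimised at B3LYP-D3(BJ)/def2-SVP, the barrier in electronic energy above the separated molecules in the gas phase comes to 14.2 kcal/mol at B3LYP-D3(BJ)/def2-SVP, 12.2 kcal/mol at PBE0-D3(BJ)/def2-SVP and 18.1 kcal/mol at ωB97X-D/def2-SVP.

One question remains, and it concerns the two ends of the path. What separates the relaxed products from the relaxed reactants at each level? The calculation finds a reaction energy of -16.7 kcal/mol between the separate, relaxed molecules of the two sides, in electronic energy at B3LYP-D3(BJ)/def2-SVP in the gas phase. The first single point gives a reaction energy of -17.8 kcal/mol between the separate, relaxed molecules of the two sides, in electronic energy at PBE0-D3(BJ)/def2-SVP//B3LYP-D3(BJ)/def2-SVP in the gas phase. The second single point gives a reaction energy of -17.9 kcal/mol between the separate, relaxed molecules of the two sides, in electronic energy at ωB97X-D/def2-SVP//B3LYP-D3(BJ)/def2-SVP in the gas phase. Outside that comparison, ωB97M-V/def2-TZVP, which benchmarks usually find more accurate, gives this step a barrier of 25.2 kcal/mol on the same geometries.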